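What can be read off the structures as drawn? In the acid `C=[C:3](C)[C:1](=O)O`, the carboxyl carbon C1 sits on the alkene carbon C3, which also bears a methyl group. The partner is either `C[NH:6]N` or `C[NH:6]O`, and in both of them N6 bears a methyl group and H6. Two bonds form, N6-C1 and H6-C3, and two break, N6-H6 and C1-C3. The reacting atoms make a ring of four atoms at the transition state. The one change is the group on N6: amino in one member, hydroxy in the other. It stands directly on an atom that gains one bond and loses another.

What should that group do to the barrier? The forecaster reasoned that the attack of N6 on C1 would be the demanding part of the motion. It argued that a hydroxy group would withdraw density from N6 and leave a weaker nucleophile than an amino group would. The hydroxy member might gain something on the proton-transfer side, but the forecaster judged that the nucleophilic term should outweigh this. It expected the amino member to have the lower barrier, and it also guessed the size of the gap.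

Unless something else is named, an energy here is an electronic energy at ωB97M-V/def2-TZVP on geometries from B3LYP-D3(BJ)/def2-SVP in the gas phase, and a barrier is counted from the complex of the two partners. The blind forecast that the amino member would have the lower barrier does not hold: the barrier in electronic energy above the complex of the two partners at ωB97M-V/def2-TZVP//B3LYP-D3(BJ)/def2-SVP in the gas phase for the amino member, 76.6 kcal/mol, is higher than that for the hydroxy member, 73.9 kcal/mol. On the size of the gap, the blind forecast of 3.0 kcal/mol for the gap by which the amino member would lie below the other, both barriers taken in electronic energy above the complex of the two partners at ωB97M-V/def2-TZVP//B3LYP-D3(BJ)/def2-SVP in the gas phase, came out 5.7 kcal/mol too large. Set side by side, the barrier in electronic energy above the complex of the two partners at ωB97M-V/def2-TZVP//B3LYP-D3(BJ)/def2-SVP in the gas phase of the hydroxy member lies 2.7 kcal/mol below that of the amino member.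

What happens at the transition states themselves? By bond order is meant the Wiberg bond order in the IAO basis, at B3LYP-D3(BJ)/def2-SVP. Where do they stand along the path? The transition state is central in both members.

The changed group stands on N6, and N6-H6 is one of the two changing bonds at that atom. How far has it come? The share of its change in bond order that N6-H6 has made at the transition state of the hydroxy member, 55%, is larger than that at the transition state of the amino member, 46%. And N6-C1, the other bond at that nitrogen? The two members are about the same in the mean share of their change in bond order that the four forming and breaking bonds have made and the share of its change in bond order that N6-C1 has made, all at the transition state. The hydrogen must arrive somewhere, so what of H6-C3? The share of its change in bond order that H6-C3 has made at the transition state of the hydroxy member, 39%, is larger than that at the transition state of the amino member, 33%. What of C1-C3, the bond between the acid's two carbons? The share of its change in bond order that C1-C3 has made at the transition state of the hydroxy member, 56%, is smaller than that at the transition state of the amino member, 63%.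

Inside each member, which bonds stand apart? At the transition state of the amino member, H6-C3 is less advanced than N6-C1, and at the transition state of the amino member, N6-H6 is less advanced than N6-C1. Likewise, at the transition state of the amino member, H6-C3 is less advanced than C1-C3. At the transition state of the hydroxy member, H6-C3 is less advanced than N6-C1, and at the transition state of the hydroxy member, C1-C3 and N6-H6 are about equally far along.

How evenly do the bonds change? The synchronicity at the transition state of the hydroxy member, 0.91, is larger than that at the transition state of the amino member, 0.84. And where does each step end? The reaction energy in electronic energy between the minima at the two ends of the path at ωB97M-V/def2-TZVP//B3LYP-D3(BJ)/def2-SVP in the gas phase for the amino member, -2.2 kcal/mol, is lower than that for the hydroxy member, 0.3 kcal/mol.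

One check on the method remains. The calculation shows a 74.9 kcal/mol barrier in electronic energy above the complex of the two partners at B3LYP-D3(BJ)/def2-SVP in the gas phase for the amino member, and beside it stands a 70.7 kcal/mol barrier in electronic energy above the complex of the two partners at B3LYP-D3(BJ)/def2-SVP in the gas phase for the hydroxy member.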